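`[CH:7]#[N+:8][O-:1].O=C1C=CC(=O)[CH:5]=[C:9]1Cl`

Start with what the drawing shows. In the six-membered dione ring, C9 carries a chlorine and is bonded to a carbonyl carbon; its neighbour C5 carries a hydrogen and is bonded to the other carbonyl carbon. In the partner, C7 carries a hydrogen, N8 bears the formal positive charge and O1 the formal negative one. The reaction as drawn is `[CH:7]#[N+:8][O-:1].O=C1C=CC(=O)[CH:5]=[C:9]1Cl>>O=C1C=CC(=O)[C@@H:5]2[O:1][N:8]=[CH:7][C@:9]12Cl`.

The step drawn here, read from left to right, is a 1,3-dipolar cycloaddition of a nitrile oxide to an alkene.

What must change? Two new bonds form, C7-C9 and O1-C5, while C9-C5 drops to a single bond and C7-N8 drops from a triple to a double bond. The product holds a new five-membered ring fused to the six-membered one.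

What should the climb cost? The forecaster expected the alkene between the two carbonyl groups to be strongly electron-poor. It reasoned that the occupied frontier orbital of the dipole would feed into the empty orbital of that alkene. The forecaster thought the chlorine on C9 would push the barrier up. And what should the whole step release? The forecaster reasoned that the lost conjugation of the alkene with the carbonyl groups would temper the energy released. It expected the two strong new sigma bonds to make the step downhill all the same.

Now the calculation, and first its terms. Unless something else is named, an energy here is an electronic energy at ωB97M-V/def2-TZVP on geometries from B3LYP-D3(BJ)/def2-SVP in the gas phase and a barrier is counted from the separated molecules.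

How high, then, is the saddle point? The calculation finds a barrier that comes to 14.5 kcal/mol above the separated molecules, in electronic energy at ωB97M-V/def2-TZVP//B3LYP-D3(BJ)/def2-SVP in the gas phase. The blind forecast of 12.0 kcal/mol for the barrier in electronic energy above the separated molecules at ωB97M-V/def2-TZVP//B3LYP-D3(BJ)/def2-SVP in the gas phase was 2.5 kcal/mol too low.

What happens to that height as the kind of energy changes? One step on comes a barrier that comes to 15.6 kcal/mol above the separated molecules, in electronic energy with zero-point energy at ωB97M-V/def2-TZVP//B3LYP-D3(BJ)/def2-SVP in the gas phase. Then comes a barrier that comes to 14.7 kcal/mol above the separated molecules, in enthalpy at ωB97M-V/def2-TZVP//B3LYP-D3(BJ)/def2-SVP in the gas phase.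

The free energy of activation is the free-energy difference between the saddle point and the separated reactants, the quantity that fixes the rate constant. Its value here is a barrier that comes to 27.0 kcal/mol above the separated molecules, in free energy (harmonic, 1 atm) at ωB97M-V/def2-TZVP//B3LYP-D3(BJ)/def2-SVP in the gas phase. Does the treatment of the low modes matter? The answer is a barrier that comes to 27.3 kcal/mol above the separated molecules, in free energy (low modes after Grimme, 1 atm) at ωB97M-V/def2-TZVP//B3LYP-D3(BJ)/def2-SVP in the gas phase. And the standard state? A change of it brings a barrier that comes to 25.4 kcal/mol above the separated molecules, in free energy (low modes after Grimme, 1 M) at ωB97M-V/def2-TZVP//B3LYP-D3(BJ)/def2-SVP in the gas phase.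

How much of the height belongs to the method? Fixed geometries allow a direct test. Level after level on the same structures (the saddle point and the minima on both sides, from B3LYP-D3(BJ)/def2-SVP), the barrier in electronic energy above the separated molecules in the gas phase reads 10.3 kcal/mol at B3LYP-D3(BJ)/def2-SVP, 15.5 kcal/mol at B3LYP/6-31G(d), 14.8 kcal/mol at M06-2X/6-311+G(d,p), 13.3 kcal/mol at M06-2X/6-31G(d) and 14.5 kcal/mol at ωB97M-V/def2-TZVP.

Does a continuum medium move the saddle point? The barrier, counted from the separated molecules, rises by 1.3 kcal/mol on the way from the gas phase into a conductor-like polarizable continuum model of acetonitrile, at B3LYP-D3(BJ)/def2-SVP, in electronic energy.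

Where does the step lead? The path ends on a reaction energy of -31.3 kcal/mol between the minima at the two ends of the path, in electronic energy at ωB97M-V/def2-TZVP//B3LYP-D3(BJ)/def2-SVP in the gas phase. The blind forecast of -40.0 kcal/mol for the reaction energy in electronic energy between the separate, relaxed molecules of the two sides at ωB97M-V/def2-TZVP//B3LYP-D3(BJ)/def2-SVP in the gas phase was 3.4 kcal/mol too low.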